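Begin with the bond that forms and the bond that breaks, and keep your eye on both in this drawing: `[Pd+:6]([c:3]1cc(/C=C/c2ccc(O)cc2)cnc1OCCO)(<-[P:4](C1CCCCC1)(C1CCCCC1)C1CCCCC1)<-[OH:2][B-:1](O)(O)[c:5]1ccc(F)cc1>>[Pd:6]([c:3]1cc(/C=C/c2ccc(O)cc2)cnc1OCCO)(<-[P:4](C1CCCCC1)(C1CCCCC1)C1CCCCC1)([c:5]1ccc(F)cc1)<-[OH:2][B:1](O)O`. One bond is made, Pd6-C5, and one is lost, C5-B1. What happens here is an aryl transfer from boron to palladium (a transmetalation). Only this step of the coupling was computed, starting from the bound boronate.

What sits on palladium? Pd6 holds a pyridine ring through C3, and that ring carries a hydroxyethoxy chain beside C3 and, further round, a hydroxystyryl arm. Pd6 also holds P4 and O2. P4 belongs to tricyclohexylphosphine. What sits on boron? B1 carries O2, two further hydroxyl groups and a fluorophenyl ring through C5, and O2 bridges boron and palladium. Which group moves? The fluorophenyl ring travels from B1 to Pd6, with C5 leading the way, while O2 stays on both metal and boron.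

The drawing leaves you some questions. How far does C5 travel between its two partners? C5-B1 goes from 1.65 Å at the start to 1.99 Å at the saddle point. Pd6-C5 reads 2.16 Å at the saddle point, against 2.35 Å at the start and 2.03 Å at the end. How does the moving ring lean at the saddle point? The angle Pd6-C5-B1 is 87° at the start and 77° at the saddle point. Does O2 hold on to Pd6? Pd6-O2 is 2.13 Å at the start and 2.16 Å at the saddle point. How do the neighbours sit around the metal? Around Pd6, C5 faces P4 and O2 faces C3 at the saddle point. What happens to the other two ligands? At the start Pd6-P4 is 2.27 Å, at the saddle point 2.31 Å, at the end 2.39 Å. At the saddle point Pd6-C3 comes to 1.98 Å; it is 1.97 Å at the start and 1.97 Å at the end.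

And the energies? Read each energy as a gas-phase electronic energy and each barrier as the height above the first minimum. In place of DFT stands OrbMol v2, a neural network potential whose teacher was ωB97M-V/def2-TZVPD; only one starting conformer was followed. The end lies 4.2 kcal/mol below the start. The profile holds an 11.0 kcal/mol barrier and a return barrier of 15.2 kcal/mol.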